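The question is how high the barrier is for `O=c1c(cc2c(o1)ccc(c2)Cl)-c1[nH]c2c(cccc2)c1[C@](OCC(F)(F)F)([O-:6])[NH2+:7]CCC.c1c[c:1]([nH:9]cc1)=[O:10]>>o1c2c(cc(c1=O)-c1c(c3c(cccc3)[nH]1)[C@@](OCC(F)(F)F)([NH:7]CCC)[OH:6])cc(Cl)cc2.[c:1]1([n:9]cccc1)[OH:10]`, and how long N7-H7 and H7-O10 are at its transition state.

The forecaster's first thought on seeing these structures was that the pyridone should work as a concerted shuttle for two protons. The forecaster expected an adduct with adjacent ammonium and alkoxide centres to be very unstable in the gas phase, and it expected a large driving force. The forecaster argued that the alkoxide should be a far stronger base than the pyridone nitrogen anion, so H9 should move early. It reasoned that the reactant minimum should be shallow and that the shift of H7 from N7 to O10 should define the saddle point. O10 should become strongly basic as H9 leaves and the ammonium should be acidic, so the forecaster expected this transfer to be eased from both sides. Zero-point loss in the stretching modes of the moving protons should reduce the effective barrier further. Such a strongly exergonic step should have a transition state early with respect to H7. It reasoned that N7-H7 should be stretched beyond its normal length and that H7-O10 should remain long, with the proton nearer N7 than O10.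

The step is a proton relay by way of 2-pyridone which converts a zwitterionic tetrahedral adduct into the neutral form.

Both energies and geometries are those of a neural network potential named OrbMol v2.

The measure is gas-phase free energy (1 atm, 298 K, low modes after Grimme), from the minimum on the reactant side; at the start of the path the molecules form one complex.

How large is the barrier? The calculation finds a barrier that comes to 1.8 kcal/mol; the blind guess of 3.0 kcal/mol for the barrier was 1.2 kcal/mol too high. The step as a whole carries a reaction energy of -1.1 kcal/mol from start to end of the path, with the products still together as one complex. At this level, and from complex to complex, the driving force is smaller than the forecaster expected. The start is one located arrangement of the partners, in one conformer, which need not be the lowest.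

Now the geometry, beginning with the proton that leaves the pyridone. In the drawn reactants N9 carries H9, and O6 carries a formal negative charge. The optimised structures show N9-H9 of length 1.05 Å at the start of the path and an N9-H9 distance of 1.35 Å at the saddle. On the oxygen side of H9, the computed geometries have O6-H9 measuring 1.15 Å at the saddle point and an O6-H9 distance of 0.99 Å at the path's end.

Wiberg bond orders were computed with GFN2-xTB. For this proton the saddle point has N9-H9 with a bond order of 0.36 at the saddle point and O6-H9 with a bond order of 0.50. For the other proton it has N7-H7 with a bond order of 0.70 and H7-O10 with a bond order of 0.19. Between the two drawn sides, O10-C1 becomes a single bond. That carbon-oxygen bond appears as O10-C1 with a bond order of 1.39.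

The distances of the proton on the ammonium nitrogen come next. The computed structures give N7-H7 at 1.04 Å at the reactant end of the path and an N7-H7 distance of 1.10 Å in the transition structure. The guess of 1.20 Å for N7-H7 was 0.10 Å too long.

The same proton has O10 as its partner on the other side, with H7-O10 of length 1.00 Å at the product end and an H7-O10 distance of 1.50 Å in the transition structure. The forecast of 1.33 Å for H7-O10 was 0.17 Å too short. The potential mimics ωB97M-V with def2-TZVPD. One shift fitted to DFT on steps of this kind lowered the energy of the saddle point by three tenths of a kcal/mol.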